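In `CCO[C:3](OCC)=[C:1]=O.C[C:5]#[CH:7]>>CCO[C:3]1(OCC)[C:1](=O)[CH:7]=[C:5]1C`, two ethoxy groups sit on C3 of the ketene, each joined to it through its oxygen, and the neighbouring C1 carries the carbonyl oxygen. The alkyne has a methyl group on C5 and a hydrogen on C7. The step drawn here, read from left to right, is a [2+2] cycloaddition of a ketene with an alkyne to a cyclobutenone.

In the ketene `CCO[C:3](OCC)=[C:1]=O`, C3 is double-bonded to C1, and C1 is double-bonded to its oxygen. C1 thus has two neighbours, each joined by a double bond, and C3 has three neighbours: C1 and the two ethoxy oxygens. In the alkyne `C[C:5]#[CH:7]`, C5 and C7 share a triple bond; C5 is the inner alkyne carbon and C7 the terminal one. Neither molecule contains a ring, and neither bears a formal charge. The labels pair the atoms across the two molecules: C3, the carbon with the ethoxy groups, is joined to C5, the carbon with the methyl group, and C1, the carbonyl carbon, is joined to C7, the carbon with the hydrogen. Two bonds form, C3-C5 and C1-C7. C3-C1 drops to a single bond, and C7-C5 drops to a double bond. All atoms of both molecules stay in the one product, `CCO[C:3]1(OCC)[C:1](=O)[CH:7]=[C:5]1C`, and what is new in it is a four-membered carbon ring. C3 now bears four single bonds, C1 is a ring carbonyl carbon, and the ring's double bond lies between C5 and C7.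

Barriers from the separated molecules, in electronic energy, in the gas phase, on geometries optimised at B3LYP-D3(BJ)/def2-SVP. At B3LYP-D3(BJ)/def2-SVP this step's barrier is 6.5 kcal/mol, at ωB97M-V/def2-TZVP 12.2 kcal/mol: a move by +5.7 kcal/mol. Among the 51 steps of its class computed alike the median move is +6.7 kcal/mol; between +5.7 kcal/mol and +7.8 kcal/mol lie eight of ten: this step lies at the lower edge of that span. A next step of this class computed alike: its barrier at B3LYP-D3(BJ)/def2-SVP plus the class's median, give or take 1.1 kcal/mol, is what to expect at ωB97M-V/def2-TZVP: it held in eight of ten or more of these steps. On this step itself 6.5 kcal/mol with the median added gives 13.2 kcal/mol, 1.0 kcal/mol from the 12.2 kcal/mol at ωB97M-V/def2-TZVP: within that allowance; taken as it is, the barrier at B3LYP-D3(BJ)/def2-SVP misses that at ωB97M-V/def2-TZVP by 5.7 kcal/mol; this step is itself among the 51 steps counted.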